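Take nothing on trust; start from the drawing. The reaction reads `CC(=O)/[CH:6]=[N+:3](/C)[CH2-:9].O=C[CH:8]=[CH2:2]>>CC(=O)[C@H:6]1[N:3](C)[CH2:9][C@H:8](C=O)[CH2:2]1`. Look first at the atoms that react. C6 carries an acetyl group and is bonded to N3. N3 bears a methyl group and the formal positive charge. C9 is a methylene end on that same nitrogen, and it holds the formal negative charge. On the other partner, C8 carries a formyl group and C2 is a plain methylene end, with C2-C8 drawn as a double bond.

The step drawn here, read from left to right, is a 1,3-dipolar cycloaddition of an azomethine ylide to an alkene.

The labels settle who meets whom: C6-C2 forms and C9-C8 forms. The carbon with the acetyl group thus joins the plain methylene end of the alkene, and the carbon with the formyl group joins the methylene end on nitrogen. C2-C8 drops to a single bond, and so does N3-C6. The drawn product holds a five-membered ring with one nitrogen atom; the acetyl, formyl and methyl groups all stay on it, and the formal charges are gone.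

That much is drawing. Everything beyond it needs the calculation, and its terms have to be pinned down. What follows is electronic energy at B3LYP-D3(BJ)/def2-SVP in the gas phase, with each barrier counted from the complex of the two partners, wherever nothing else is named. The bond orders are of Wiberg's kind, in the IAO basis.

Now the two carbon pairs, C6 with C2 and C9 with C8: how far apart do they stand on the way up? 24% into the stretch of the path in which the bonds change, the electronic energy at B3LYP-D3(BJ)/def2-SVP in the gas phase stands at 2.4 kcal/mol above the complex of the two partners; C6-C2 is 2.30 Å long (bond order 0.30), C9-C8 is 2.59 Å long (0.16).

Where does the transition state lie? The transition state is reached at 32% of the stretch of the path in which the bonds change.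

How high is that saddle point? The path carries a barrier of 2.7 kcal/mol in electronic energy above the complex of the two partners at B3LYP-D3(BJ)/def2-SVP in the gas phase. A second treatment gives a barrier of 3.3 kcal/mol in electronic energy above the complex of the two partners at ωB97M-V/def2-TZVP//B3LYP-D3(BJ)/def2-SVP in the gas phase.

How much of the change in bond order is in place at that saddle point? At the transition state the two forming bonds stand, on average, at 26% of their change in bond order; under 40% counts as early and over 60% as late, so it is early; the per cent of the stretch measures something else, the place on the way.

Which of the two new bonds has come further there? C6-C2 is further along than C9-C8 at the transition state.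

And do C6-C2 and C9-C8 change together, or one after the other? Along the path C9-C8 lags behind C6-C2.

A sceptic wants that in figures: where does each bond pass the midpoint of its change? C6-C2 reaches half of its change at 42% of the stretch of the path in which the bonds change, and C9-C8 reaches half of its change at 64% of that stretch.

The path runs in one stage.

What do C6-C2 and C9-C8 measure on the far side of the saddle point? 75% into the stretch of the path in which the bonds change, the electronic energy at B3LYP-D3(BJ)/def2-SVP in the gas phase stands at 13.7 kcal/mol below the complex of the two partners; C6-C2 is 1.64 Å long (bond order 0.88), C9-C8 is 2.07 Å long (0.61).

The point at 75% of that stretch is not the path's end: its energy stands 20.4 kcal/mol above the minimum at the product end of the path. The step as a whole has a -34.1 kcal/mol reaction energy in electronic energy between the minima at the two ends of the path at B3LYP-D3(BJ)/def2-SVP in the gas phase. This step's reaction energy is better taken from ωB97M-V/def2-TZVP, which on the same geometries gives -44.1 kcal/mol.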